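The ring of atoms in which the bonds change belongs to the saddle point of `O=C[C:8]([CH:6]=[CH2:7])=[CH2:3].C1CC1[CH:1]=[S:9]>>O=C[C:8]1=[CH:6][CH2:7][S:9][C@@H:1](C2CC2)[CH2:3]1`, and it has six members: C3, C8, C6, C7, S9 and C1. The saddle point is the exo form, with the cyclopropyl group as the reference group.

The step drawn here, read from left to right, is a hetero-Diels-Alder reaction of a diene with a thiocarbonyl compound.

What are the two molecules? The diene `[CH2:7]=[CH:6][C:8](=[CH2:3])C=O` has the carbon chain C3, C8, C6, C7, with double bonds at C3-C8 and C6-C7. C3 and C7 are its methylene ends, C6 bears one hydrogen, and C8 carries a formyl group. The thiocarbonyl compound `[S:9]=[CH:1]C1CC1` has its double bond at C1-S9, and C1 carries a cyclopropyl group and one hydrogen.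

Which bonds change? C3-C1 forms between one diene end and the thiocarbonyl carbon. C7-S9 forms between the other diene end and sulfur. C3-C8 drops to a single bond, C6-C7 drops to a single bond, and C1-S9 drops to a single bond. C8-C6 rises to a double bond.

What is new in the product? The product `O=C[C:8]1=[CH:6][CH2:7][S:9][C@@H:1](C2CC2)[CH2:3]1` is a six-membered ring of five carbons and one sulfur. S9 now bears C7 and C1, and C1 bears C3, the cyclopropyl group and one hydrogen, as a stereocentre in the drawing.

Both barriers start from the separated molecules; B3LYP-D3(BJ)/def2-SVP is the level of geometries, harmonic frequencies and energies alike; the gases are ideal, 1 atm each, 298.15 K; in this class two molecules meet at the saddle point. To reach a free energy of activation the electronic barrier is corrected for zero-point energy, for thermal enthalpy and, through minus the temperature times its change, for entropy. +13.9 kcal/mol: that is the correction of this step, whose barrier is 4.7 kcal/mol in electronic energy and 18.6 kcal/mol in free energy. At the saddle point the two partners travel and tumble as one body; the free motion that is lost shows in the entropy term, +13.2 kcal/mol by itself. +14.7 kcal/mol is the median correction over 148 of the class's steps, and +13.8 kcal/mol to +15.8 kcal/mol holds four in five of them; the step told here lies inside that range. With only the electronic barrier of a further step in hand: add 14.7 kcal/mol, keep 1.1 kcal/mol as margin; at least four of five counted steps lay inside. Applied here the rule yields 19.4 kcal/mol, the calculation 18.6 kcal/mol; that leaves 0.8 kcal/mol, which is inside the margin.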